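The forecaster could see the drawn structures and the bonds that change, along with the level and the medium it was asked about. It could see no number of the calculation: no barrier, no bond length at the transition state, no charge. The step in front of it is this one: `Cl/[CH:5]=[CH:4]/[CH:9]=[CH2:1].c1cncc(C[CH:6]=[O:2])c1>>Cl[C@@H:5]1[CH:4]=[CH:9][CH2:1][O:2][C@H:6]1Cc1cccnc1`. As drawn, from left to right, this step is a hetero-Diels-Alder reaction of a diene with a heterodienophile. Partner A is `[CH2:1]=[CH:9]/[CH:4]=[CH:5]/Cl`, which bears C1, C4, C5 and C9, and partner B is `[O:2]=[CH:6]Cc1cccnc1`, which bears O2 and C6.

Anyone can read the drawing. C5 carries the chlorine and sits at one end of the four-carbon chain, and C1 is the methylene end at the other. The aldehyde carbon C6 is tied through a methylene group to the pyridine ring, and O2 is its carbonyl oxygen. Two bonds form, C5-C6 and C1-O2, and they close a six-membered ring made of C5, C4, C9, C1, O2 and C6. Going from the drawing of the reactants to that of the product, C5-C4 drops to a single bond, C9-C1 drops to a single bond, C4-C9 rises to a double bond, and C6-O2 drops to a single bond. The chlorine stays on C5, and the pyridine ring stays on its side chain.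

The forecaster reasoned that neither partner was activated for this step. It reasoned that an alkyl substituent on the aldehyde would leave the carbonyl short of strongly electron poor. The forecaster expected the chlorine to draw electron density away from C5 just where the new carbon-carbon bond had to form. The forecaster expected both handicaps to tell on the barrier with no Lewis acid on the oxygen to ease them. The forecaster argued that C5-C6 would join the softer, more polarizable centres and should be the tighter contact. It reasoned that C1-O2 would form between a hard oxygen and a diene terminus and would stay the looser contact. The forecaster concluded that the transition state should stand midway along the path because both bonds should be partly built by then.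

The first thing to settle is the height of the climb. Here the level is ωB97M-V/def2-TZVP//B3LYP-D3(BJ)/def2-SVP in the gas phase, energies are told in electronic energy and a barrier is measured from the separated molecules, save where something else is named. Keeping the structures of the saddle point and of the minima on both sides as B3LYP-D3(BJ)/def2-SVP gave them, the barrier in electronic energy above the separated molecules in the gas phase is 17.3 kcal/mol at B3LYP-D3(BJ)/def2-SVP, 17.0 kcal/mol at B3LYP-D3(BJ)/6-31G(d), 22.1 kcal/mol at B3LYP-D3(BJ)/def2-TZVP, 21.9 kcal/mol at M06-2X/6-311+G(d,p) and 24.0 kcal/mol at ωB97M-V/def2-TZVP. The blind forecast of 30.0 kcal/mol for the barrier in electronic energy above the separated molecules at ωB97M-V/def2-TZVP//B3LYP-D3(BJ)/def2-SVP in the gas phase turned out 6.0 kcal/mol too high.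

Over the whole step, from the separate molecules to the ring, the calculation has a reaction energy that comes to -30.4 kcal/mol in electronic energy between the separate, relaxed molecules of the two sides at ωB97M-V/def2-TZVP//B3LYP-D3(BJ)/def2-SVP in the gas phase. The cost of reaching the saddle point can be split between the two molecules. The electronic distortion energy of partner A at B3LYP-D3(BJ)/def2-SVP in the gas phase, 27.3 kcal/mol, is larger than that of partner B, 13.3 kcal/mol. Set against these costs is an electronic interaction energy of -23.3 kcal/mol between the two distorted partners at the transition state at B3LYP-D3(BJ)/def2-SVP in the gas phase.

The frontier orbitals come next. Partner A has the HOMO of partner A at -6.5 eV at B3LYP-D3(BJ)/def2-SVP and the LUMO of partner A at -1.2 eV at B3LYP-D3(BJ)/def2-SVP. Partner B has the HOMO of partner B at -6.9 eV at B3LYP-D3(BJ)/def2-SVP and the LUMO of partner B at -1.0 eV at B3LYP-D3(BJ)/def2-SVP. The gap from the HOMO of partner A to the LUMO of partner B at B3LYP-D3(BJ)/def2-SVP, 5.4 eV, is smaller than the gap from the HOMO of partner B to the LUMO of partner A at B3LYP-D3(BJ)/def2-SVP, 5.7 eV.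

Now the geometry. The finished ring has C5-C6 measuring 1.53 Å at the product end of the path and C1-O2 measuring 1.41 Å. The saddle point on the way there has a single imaginary frequency of 546i cm-1, and the path has a single stage. The optimised structure holds C5-C6 measuring 2.09 Å at the transition state. The forecast of 2.10 Å for C5-C6 turned out 0.01 Å too long, which counts as a hit. The same structure has C1-O2 measuring 1.99 Å. The forecast of 2.40 Å for C1-O2 turned out 0.41 Å too long. In the motion across the saddle point, C5-C6 makes up 55% of the stretching of the two forming bonds in the imaginary mode, and C1-O2 makes up 45% of the stretching of the two forming bonds in the imaginary mode.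

Next come the bonds themselves, and the charges are IAO charges and the bond orders are of Wiberg's kind, in the IAO basis, at B3LYP-D3(BJ)/def2-SVP. The two new links stand at a C5-C6 bond order of 0.44 at the transition state and a C1-O2 bond order of 0.38. The four-carbon chain carries a C4-C9 bond order of 1.43, a C5-C4 bond order of 1.39 and a C9-C1 bond order of 1.45. The carbonyl has a C6-O2 bond order of 1.44. Electrons move between the molecules as well: partner A has given up 0.18 e of charge at the transition state, and partner B has taken up 0.18 e of charge at the transition state. Counted as progress, C5-C6 has covered 45% of the way to its product bond order at the transition state, and C1-O2 has covered 39% of the way to its product bond order. On average the two forming bonds stand at 42% of their change in bond order. The blind forecast that the transition state would be central holds: the transition state is central.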